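`C[C:3](C)=[CH2:9].[H]/N=[C:7](\C)[O:1]O`

Two methyl groups sit on C3 of the alkene `[CH2:9]=[C:3](C)C`, and the other end of its double bond, C9, is a methylene carbon with two hydrogens. In `[H]/N=[C:7](\C)[O:1]O`, C7 is the carbon of an imine whose nitrogen carries one hydrogen; C7 also bears a methyl group and a hydroperoxy group, attached through the oxygen O1. The step as drawn is `C[C:3](C)=[CH2:9].[H]/N=[C:7](\C)[O:1]O>>[H]/N=[C:7](\C)[CH2:9][C:3](C)(C)[O:1]O`. In this step, as in every member of its class, a carbon-carbon bond forms, a carbon-oxygen bond forms, a carbon-oxygen bond breaks and a carbon-carbon double bond becomes a single bond; the members are steps that start from two molecules, all from a public data set and recomputed here. The class takes in which changing bonds share an atom and leaves out all else in a structure; in size the members go up to 10 non-hydrogen atoms. The methylene end of the alkene is the carbon that joins the imine carbon: C7-C9 forms. The carbon with the two methyl groups is the one that takes up the oxygen: O1-C3 forms. On the imine side C7-O1 breaks, and the hydroperoxy group passes from C7 to C3. On the alkene side C3-C9 drops to a single bond. C7, C9, C3 and O1 are the reacting atoms, and at the saddle point they form a ring of four atoms. New in the single product `[H]/N=[C:7](\C)[CH2:9][C:3](C)(C)[O:1]O` is a methylene bridge between the imine carbon C7 and C3, and C3 now bears the hydroperoxy group beside its two methyl groups. Gas phase, electronic energies, barriers from the separated molecules; the geometries come from B3LYP-D3(BJ)/def2-SVP. +5.1 kcal/mol: by so much this step's barrier moves from B3LYP-D3(BJ)/def2-SVP, 55.7 kcal/mol, to ωB97M-V/def2-TZVP, 60.8 kcal/mol. The 179 steps of its class computed alike show +5.3 kcal/mol in the median for that change, eight of ten between +2.7 kcal/mol and +9.2 kcal/mol: this step lies inside that span. Take the barrier at B3LYP-D3(BJ)/def2-SVP of a next step computed alike and add the median of its class; the barrier at ωB97M-V/def2-TZVP should lie within 3.9 kcal/mol of that: eight of ten or more of the counted steps lay inside. With nothing added this step's barriers at B3LYP-D3(BJ)/def2-SVP and at ωB97M-V/def2-TZVP lie 5.1 kcal/mol apart; the class's median added gives a sum of 61.0 kcal/mol, 0.2 kcal/mol away: within the allowance. This step is one of the 179 steps counted.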